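`C=C/[CH:3]=[C:8](CC)\[CH:5]=[CH:1]/[CH3:7]>>C=C[CH2:3]/[C:8](CC)=[CH:5]\[CH:1]=[CH2:7]`

`C=C/[CH:3]=[C:8](Oc1ccccc1)\[CH:5]=[CH:1]/[CH3:7]>>C=C[CH2:3]/[C:8](Oc1ccccc1)=[CH:5]\[CH:1]=[CH2:7]`

One class holds both reactions shown: taken from left to right as drawn, either one is a [1,5]-sigmatropic hydrogen shift.

Both the ethyl member and the phenoxy member are built on the same open chain of seven carbon atoms, and each side of each reaction carries three carbon-carbon double bonds on that chain. On the left-hand side, C7 is the methyl end of the chain, and C3 is a ring-free alkene carbon with one hydrogen and a vinyl group. On the right-hand side, C7 is a terminal methylene, and C3 is a methylene between the vinyl group and C8. The right-hand side has the H7-C3 bond, which the left-hand side lacks, and the H7-C7 bond is gone. C7-C1 rises to a double bond and C5-C8 rises to a double bond. C1-C5 drops to a single bond and C8-C3 drops to a single bond. The one group that is changed sits on C8 on both sides: an ethyl group in the ethyl member, and a phenoxy group, bonded through its oxygen, in the phenoxy member. C8 is itself an atom whose bonds change. It stands next to C3, the carbon of the new H7-C3 bond, with C5 and C1 between it and C7.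

Either member's reaction energy is a difference between the reactant and the product, each at its lowest located minimum: right-hand side less left-hand side; the four reaction energies are electronic energies, computed for the gas phase; the four numbers rest on the structures optimised at B3LYP-D3(BJ)/def2-SVP; lower means more negative or less positive, and a lower member is named only where the two differ by more than 1.0 kcal/mol.

At M06-2X/def2-TZVP the reaction energy of the ethyl member is 3.9 kcal/mol and that of the phenoxy member 2.2 kcal/mol, so that the phenoxy member lies 1.7 kcal/mol lower.

At ωB97M-V/def2-TZVP, 3.3 kcal/mol is computed as the reaction energy of the ethyl member, 1.5 kcal/mol as that of the phenoxy member: a difference of 1.8 kcal/mol, and the phenoxy member lies lower.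

The difference, the phenoxy member's reaction energy less the ethyl member's, is what a formal exchange would cost or give: the phenoxy member's reaction forwards together with the ethyl member's backwards.

Between M06-2X/def2-TZVP and ωB97M-V/def2-TZVP the shifts in reaction energy are -0.6 kcal/mol for the ethyl member, -0.7 kcal/mol for the phenoxy member; the difference between the two changes by 0.1 kcal/mol, from -1.7 kcal/mol to -1.8 kcal/mol.

In this class, where 146 pairs of 105 reactions are counted, by size, reaction energies shift by 0.6 kcal/mol in the median and differences change by 0.2 kcal/mol; eight in ten differences change by no more than 0.6 kcal/mol; a lower member is named at M06-2X/def2-TZVP in 65 pairs; at ωB97M-V/def2-TZVP that member stays lower in 63, gives way in none, and the call is too close in 2; that count includes this pair.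

If a further pair from the class is to be judged, the difference at M06-2X/def2-TZVP is kept as the estimate at ωB97M-V/def2-TZVP, with 0.6 kcal/mol either way covering eight cases out of ten; the ranking is kept in 63 of 65 ranked pairs; single reaction energies are shifted at least twice as much, 0.6 kcal/mol against 0.2 kcal/mol in the median; agreement between the two settings is counted; the accuracy of either level is a separate matter.

For this pair the rule is off by 0.1 kcal/mol, a miss within the 0.6 kcal/mol that covers eight pairs in ten; and the phenoxy member keeps the lower reaction energy from M06-2X/def2-TZVP to ωB97M-V/def2-TZVP.

How often such an estimate holds was counted on some computed cases of the class; for further cases it may hold less often.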